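In `C[C:2](=[O:7])[CH:4]=[C:5]=[O:6]`, C2 carries a methyl group and a double bond to O7, and it is joined through C4, which bears a hydrogen, to the ketene carbon C5, itself double-bonded to O6. In `[CH:3]#[C:10]SC`, the triple bond runs between C10, which carries a methylthio group, and C3, which carries a hydrogen. The product `CS[c:10]1[cH:3][o:7][c:2](C)[cH:4][c:5]1=[O:6]` has O7 bonded to C3 and C5 bonded to C10, so a six-membered ring closes through C2, C4, C5, C10, C3 and O7. The methyl group stays on C2, the methylthio group stays on C10, and O6 remains a carbonyl oxygen on C5. As drawn, from left to right, this step is a [4+2] cycloaddition of an alpha-oxoketene with an alkyne to a 4H-pyran-4-one. Two bonds form, O7-C3 and C5-C10. As drawn, O7-C2 drops to a single bond, C2-C4 rises to a double bond, C4-C5 drops to a single bond, and C3-C10 drops to a double bond.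

The saddle point between these two sides and the minima on both sides were optimised at B3LYP-D3(BJ)/def2-SVP, and every other level here is a single point on those geometries. How high is the barrier at the level of the geometries? What do the single points give for the barrier and for the reaction energy? How large is each shift against the level of the geometries? Unless something else is named, an energy here is an electronic energy at B3LYP-D3(BJ)/def2-SVP in the gas phase, and a barrier is counted from the separated molecules. For the step as drawn, the calculation finds a 14.9 kcal/mol barrier in electronic energy above the separated molecules at B3LYP-D3(BJ)/def2-SVP in the gas phase. A single point with another basis set yields a 13.9 kcal/mol barrier in electronic energy above the separated molecules at B3LYP-D3(BJ)/6-31G(d)//B3LYP-D3(BJ)/def2-SVP in the gas phase. The next basis set brings a 19.0 kcal/mol barrier in electronic energy above the separated molecules at B3LYP-D3(BJ)/def2-TZVP//B3LYP-D3(BJ)/def2-SVP in the gas phase. Turning to the other functionals, the calculation arrives at a 20.6 kcal/mol barrier in electronic energy above the separated molecules at M06-2X/6-31G(d)//B3LYP-D3(BJ)/def2-SVP in the gas phase. The next single point yields a 23.1 kcal/mol barrier in electronic energy above the separated molecules at ωB97M-V/def2-TZVP//B3LYP-D3(BJ)/def2-SVP in the gas phase. The last of the series brings a 24.8 kcal/mol barrier in electronic energy above the separated molecules at ωB97X-D/def2-TZVP//B3LYP-D3(BJ)/def2-SVP in the gas phase.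

Now the reaction energies, taken through the levels in the same sequence. The geometries' own level gives a -64.3 kcal/mol reaction energy in electronic energy between the separate, relaxed molecules of the two sides at B3LYP-D3(BJ)/def2-SVP in the gas phase. The single points with the other two basis sets give a -66.2 kcal/mol reaction energy in electronic energy between the separate, relaxed molecules of the two sides at B3LYP-D3(BJ)/6-31G(d)//B3LYP-D3(BJ)/def2-SVP in the gas phase, and then a -55.3 kcal/mol reaction energy in electronic energy between the separate, relaxed molecules of the two sides at B3LYP-D3(BJ)/def2-TZVP//B3LYP-D3(BJ)/def2-SVP in the gas phase. Among the other functionals, the calculation arrives at a -66.1 kcal/mol reaction energy in electronic energy between the separate, relaxed molecules of the two sides at M06-2X/6-31G(d)//B3LYP-D3(BJ)/def2-SVP in the gas phase. The next entry in the series is a -57.0 kcal/mol reaction energy in electronic energy between the separate, relaxed molecules of the two sides at ωB97M-V/def2-TZVP//B3LYP-D3(BJ)/def2-SVP in the gas phase. The series closes with a -56.8 kcal/mol reaction energy in electronic energy between the separate, relaxed molecules of the two sides at ωB97X-D/def2-TZVP//B3LYP-D3(BJ)/def2-SVP in the gas phase.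

There remain the shifts of the barrier, level by level. For the first of the basis sets, in electronic energy in the gas phase, the change from B3LYP-D3(BJ)/def2-SVP to B3LYP-D3(BJ)/6-31G(d)//B3LYP-D3(BJ)/def2-SVP lowers the barrier, counted from the separated molecules, by 1.1 kcal/mol. For the second, in electronic energy in the gas phase, the change from B3LYP-D3(BJ)/def2-SVP to B3LYP-D3(BJ)/def2-TZVP//B3LYP-D3(BJ)/def2-SVP raises the barrier, counted from the separated molecules, by 4.1 kcal/mol. Among the other functionals, in electronic energy in the gas phase, the change from B3LYP-D3(BJ)/def2-SVP to M06-2X/6-31G(d)//B3LYP-D3(BJ)/def2-SVP raises the barrier, counted from the separated molecules, by 5.6 kcal/mol. For the next single point, in electronic energy in the gas phase, the change from B3LYP-D3(BJ)/def2-SVP to ωB97M-V/def2-TZVP//B3LYP-D3(BJ)/def2-SVP raises the barrier, counted from the separated molecules, by 8.1 kcal/mol. For the last of the series, in electronic energy in the gas phase, the change from B3LYP-D3(BJ)/def2-SVP to ωB97X-D/def2-TZVP//B3LYP-D3(BJ)/def2-SVP raises the barrier, counted from the separated molecules, by 9.9 kcal/mol.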